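The bonds to be made and broken carry their atom labels in the reaction as drawn: `CC(C)O[C:7](=[O:6])[CH:8]=[C:10]=[O:4].FC(F)(F)[C:2](C(F)(F)F)=[O:9]>>CC(C)O[C:7]1=[CH:8][C:10](=[O:4])[O:9][C:2](C(F)(F)F)(C(F)(F)F)[O:6]1`. As drawn, from left to right, this step is a [4+2] cycloaddition of an alpha-oxoketene with a carbonyl compound to a 1,3-dioxin-4-one. The new bonds are O6-C2 and C10-O9. As drawn, nothing breaks outright, and the remaining changes are changes of bond order. One molecule is an isopropyl ester with a ketene end, built on the carbon chain C7, C8, C10. C7 is the ester carbon: it bears the isopropoxy group and a double bond to O6. C8 carries one hydrogen and stands between C7 and C10. C10 is the ketene carbon, doubly bonded to both C8 and O4. The other molecule is hexafluoroacetone: C2 carries two trifluoromethyl groups and a double bond to O9. In the ester partner, O6 and C10 are the two ends of the four-atom unit O6, C7, C8, C10, and the carbonyl group C2, O9 supplies the other two atoms. O6 bonds to the carbonyl carbon C2, and C10 bonds to the carbonyl oxygen O9. Inside the four-atom unit, C7-C8 rises to a double bond, while O6-C7 and C8-C10 each drop to a single bond. C2-O9 drops to a single bond as well. C10-O4 is drawn double on both sides. The product has a new six-membered ring of O6, C2, O9, C10, C8 and C7. C2 now bears two ring oxygens and its two trifluoromethyl groups, C10 is a ring carbonyl carbon, and C7 bears the isopropoxy group on the ring double bond to C8. Barriers from the complex of the two partners, in electronic energy, in the gas phase, on geometries optimised at B3LYP-D3(BJ)/def2-SVP. The two molecules first bind to a complex that lies 5.1 kcal/mol below them at B3LYP/def2-SVP; from the separated molecules the saddle point stands at 1.7 kcal/mol: the barriers here count from the complex, where the climb starts. The depth of the complex is no sharp number here: in a double-zeta basis close partners borrow each other's basis functions, and that lowers both the complex and the transition state by a few kcal/mol against the separated molecules. 6.8 kcal/mol at B3LYP/def2-SVP, 6.1 kcal/mol at B3LYP-D3(BJ)/def2-SVP: this step's barrier moves by -0.7 kcal/mol between the two. The class's own record, 248 steps computed alike: a median move of -0.7 kcal/mol, eight of ten from -1.7 kcal/mol to +1.4 kcal/mol: this step lies inside that span. A next step of this class computed alike: its barrier at B3LYP/def2-SVP plus the class's median, give or take 2.1 kcal/mol, is what to expect at B3LYP-D3(BJ)/def2-SVP: it held in eight of ten or more of these steps. For this step the sum is 6.1 kcal/mol and the barrier at B3LYP-D3(BJ)/def2-SVP 6.1 kcal/mol: 0.0 kcal/mol apart, within the allowance; without the median added the miss is 0.7 kcal/mol; this step is one of the 248 steps counted.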